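The reaction as drawn is `[CH:7]#[N+:9][O-:4].CO/[CH:1]=[CH:3]/C=O>>CO[C@@H:1]1[CH:7]=[N:9][O:4][C@H:3]1C=O`. The step drawn here, read from left to right, is a 1,3-dipolar cycloaddition of a nitrile oxide to an alkene. C7 of the nitrile oxide bears a hydrogen and is triply bonded to N9, which carries a formal positive charge and is joined to O4, the site of the formal negative charge. In the alkene, C1 bears a methoxy group and C3 a formyl group, and these two groups stand trans across the C1-C3 double bond. The new bond C7-C1 forms at the methoxy-bearing carbon, and the new bond O4-C3 forms at the formyl-bearing carbon. In the same step, C7-N9 drops to a double bond and C1-C3 drops to a single bond. The product is a neutral five-membered ring of C1, C7, N9, O4 and C3, with C1 and C3 as stereocentres of defined configuration. A solvent model enters by single points alone, on the geometries optimised in the gas phase; a barrier is counted from the separated molecules; the level is B3LYP-D3(BJ)/def2-SVP throughout, and the kind of energy is electronic. From the gas phase to a conductor-like polarizable continuum model of toluene this step's barrier goes from 13.8 kcal/mol to 15.4 kcal/mol: a change of +1.6 kcal/mol. Taking the 1,540 counted steps of the class together, a median shift of +0.9 kcal/mol is found, and a span of +0.5 kcal/mol to +1.5 kcal/mol for eight of ten; this step is one of the counted; it lies above that span. Should a further step of the class come up, the barrier in the gas phase plus 0.9 kcal/mol serves as the estimate of the one in the conductor-like model of toluene; the margin on that is 0.6 kcal/mol, the span's greatest distance from the median; that margin is on the change of medium alone; at 0.6 kcal/mol the margin is over half of the median's 0.9 kcal/mol: the rule says which way the barrier shifts rather than how far. Worked through for this step, 13.8 kcal/mol plus 0.9 kcal/mol equals 14.7 kcal/mol, and the calculation in the conductor-like model of toluene has 15.4 kcal/mol; the gap, 0.7 kcal/mol, lies outside the margin; with nothing added the gap would be 1.6 kcal/mol.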